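What actually happens in `C[N+:4]([C-:3](c1ccccc1F)[CH:9]=[CH2:7])=[CH2:5]>>C[N:4]1[C:3](c2ccccc2F)=[CH:9][CH2:7][CH2:5]1`, and what does it take to get there?

Let us begin with the bonds. C5-C7 forms, and it is the one new bond of the step. Around it the drawn pattern of single and double bonds has to move. N4-C5 drops to a single bond, C9-C7 drops to a single bond, and C3-C9 rises to a double bond.

Now read the chain from one end: C5, N4, C3, C9, C7. These atoms are joined in a row, so linking the two terminal atoms closes a ring. Both of those terminal atoms are methylene ends. C3 carries the fluorophenyl group and the negative formal charge, N4 carries the methyl group and the positive formal charge, and C9 bears one hydrogen. The product has no formal charges, and its ring is five-membered, with the nitrogen inside it.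

As drawn, from left to right, this step is a 1,5-electrocyclisation of a C-vinyl azomethine ylide.

Several things are open. How far apart are the two methylene ends at the transition state? How far has each bond travelled there? How high is the climb, and where does the step end?

Start with the distance. The optimised structure has a C5-C7 distance of 2.45 Å at the transition state, and the ring in the product has a C5-C7 distance of 1.54 Å at the product end of the path.

To follow the bonds, a word on terms: by bond order is meant the Wiberg bond order in the IAO basis, by charge the IAO charge, at B3LYP-D3(BJ)/def2-SVP. The transition state shows C5-C7 with a bond order of 0.41 at the transition state, and C5-C7 has made 30% of its change in bond order. Around the new bond, the same structure has C3-C9 with a bond order of 1.43, N4-C5 with a bond order of 1.32 and C9-C7 with a bond order of 1.49.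

Do the two carbons that meet change their charge on the way there? The calculation places C5 with a charge of -0.30 e at the reactant end of the path and C5 with a charge of -0.24 e at the transition state. Beside it stand C7 with a charge of -0.35 e at the reactant end of the path and C7 with a charge of -0.35 e at the transition state.

Where does all this place the transition state between reactant and product? This is an early transition state, and along the path the bonds change in one stage.

Now for the energies, and here the level is ωB97M-V/def2-TZVP//B3LYP-D3(BJ)/def2-SVP in the gas phase and the energies are given in electronic energy, unless something else is named; a barrier is counted from the reactant at its lowest located minimum. How high is the climb? The step faces a barrier in electronic energy above the reactant at its lowest located minimum at ωB97M-V/def2-TZVP//B3LYP-D3(BJ)/def2-SVP in the gas phase that comes to 10.6 kcal/mol. And where does it end? The step ends with a reaction energy of -44.7 kcal/mol in electronic energy between the separate, relaxed molecules of the two sides at ωB97M-V/def2-TZVP//B3LYP-D3(BJ)/def2-SVP in the gas phase.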